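What stands on the reacting atoms, before anything is claimed about them? The ring of `COC(=O)[C:5]1=[C:2](OC)[N:8](C)[C:6](=[O:1])[C:7]1=[O:3]` has five members. N8 bears a methyl group, C2 bears a methoxy group, and C5 bears the ester group. C2 and C5 are joined by a double bond. Between N8 and C5, on the other side, lie two adjacent carbonyl carbons: C6, which carries O1 and is bonded to N8, and C7, which carries O3 and is bonded to C5. What is drawn to happen to this ring? The step is `COC(=O)[C:5]1=[C:2](OC)[N:8](C)[C:6](=[O:1])[C:7]1=[O:3]>>COC(=O)[C:5](/[C:2](OC)=[N:8]/C)=[C:7]=[O:3].[C-:6]#[O+:1]`. The step drawn here, read from left to right, is a loss of carbon monoxide from a pyrrole-2,3-dione to an imidoylketene.

What has to break? Two bonds break, N8-C6 and C6-C7, both of them at C6. C6 leaves with O1 as the carbon monoxide on the right of the arrow. The left side holds one molecule and the right side two. What does the remaining chain look like? N8-C2 rises to a double bond, C5-C2 drops to a single bond, and C7-C5 rises to a double bond, while in the departing carbon monoxide C6-O1 rises to a triple bond. C5 keeps its ester group, C2 keeps its methoxy group and N8 keeps its methyl group. The chain ends at C7, the ketene carbon, with O3 on it.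

What could be said from these drawings alone? The forecaster reasoned that C6-C7 would be the weak bond, because both of its carbons would be electron-poor with no stabilising conjugation across it. It thought that the ring would open to a conjugated chain once this bond began to lengthen. It argued that donation from the nitrogen lone pair would strengthen N8-C6. It reasoned, mistakenly, that the methoxy group on C2 would push electron density onto N8 (in this ring the push goes through the double bond to C5), but it assumed that the donation into the carbonyl at C6 would remain. The forecaster thought that N8-C6 would resist rupture until the carbon monoxide was nearly free. The forecaster expected C6-C7 to stretch first and N8-C6 to follow, in a single stage with no intermediate. It inferred that the transition state would be late, because the stretch of N8-C6 would come late. The forecaster judged that driving carbon monoxide out of a conjugated ring would be demanding. It reasoned that the conjugation gained and the weak bond would hold the barrier down.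

Each of these claims needs a number, and each number needs a convention. What energy is meant, then? Unless something else is named, an energy here is an electronic energy at B3LYP-D3(BJ)/def2-SVP in the gas phase, and a barrier is counted from the minimum at the reactant end of the path. And what is meant by a bond order? The bond orders are of Wiberg's kind, in the IAO basis.

Now the path itself. Near the start of the stretch, how long are the two bonds to C6, and where does the energy stand? 2% into the stretch of the path in which the bonds change, the electronic energy at B3LYP-D3(BJ)/def2-SVP in the gas phase stands at 12.0 kcal/mol above the minimum at the reactant end of the path; N8-C6 is 1.43 Å long (bond order 1.03), C6-C7 is 1.68 Å long (0.80).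

Is there one saddle on this path, or are there two with an intermediate between them? The blind forecast that the path would run in one stage holds: the path runs in one stage. Where along the stretch does that saddle stand? The transition state comes at 57% of the stretch of the path in which the bonds change. The blind forecast that the transition state would be late holds: judged by how far the bond changes have come, the transition state is late.

How high is it? The climb comes to a barrier of 46.6 kcal/mol in electronic energy above the minimum at the reactant end of the path at B3LYP-D3(BJ)/def2-SVP in the gas phase. Beside that figure stands a barrier of 43.3 kcal/mol in electronic energy above the minimum at the reactant end of the path at ωB97M-V/def2-TZVP//B3LYP-D3(BJ)/def2-SVP in the gas phase. The blind forecast of 31.0 kcal/mol for the barrier in electronic energy above the minimum at the reactant end of the path at B3LYP-D3(BJ)/def2-SVP in the gas phase came out 15.6 kcal/mol too low.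

Do the two ruptures run together or one after the other? N8-C6 is half changed at 37% of the stretch of the path in which the bonds change; C6-C7 is half changed at 42% of that stretch. The blind forecast that C6-C7 would change before N8-C6 along the path stays open: the calculation does not settle it.

What is left of the two bonds to C6 at a point beyond the saddle? 74% into the stretch of the path in which the bonds change, the electronic energy at B3LYP-D3(BJ)/def2-SVP in the gas phase stands at 45.1 kcal/mol above the minimum at the reactant end of the path; N8-C6 is 2.31 Å long (bond order 0.17), C6-C7 is 2.50 Å long (0.10). At 74% of that stretch the path is not yet at its end: the energy there lies 7.4 kcal/mol above the minimum at the product end of the path. The calculation gives a reaction energy of 37.7 kcal/mol in electronic energy between the minima at the two ends of the path at B3LYP-D3(BJ)/def2-SVP in the gas phase. With the geometries unchanged, a better level, ωB97M-V/def2-TZVP, gives this step a reaction energy of +28.0 kcal/mol.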